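How high is the barrier of this step, and which of the numbers quoted for it is the barrier?

Start with the drawing: `[CH2:1]=[N+:8]=[N-:5].CC(C)C[CH:2]=[C:7](C)C>>CC(C)C[C@@H:2]1[N:5]=[N:8][CH2:1][C:7]1(C)C`. C7 carries two methyl groups, C2 carries one hydrogen and an isobutyl group, and C1 is the methylene end of the diazo partner, bonded to N8, with N5 at the other end of the chain. The new bonds are C1-C7 and N5-C2, so the two ends of the chain close onto the two alkene carbons. C1-N8 and C7-C2 each drop to a single bond, and the product is a ring of five atoms: C1, N8, N5, C2 and C7.

The step drawn here, read from left to right, is a 1,3-dipolar cycloaddition of a diazo compound to an alkene.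

From these structures the forecaster reasoned that the dipole's filled orbital would interact with the alkene's empty orbital. It expected the alkyl groups to push electron density into the alkene and slow that interaction. It also expected the new bond at C7, with its two methyl groups, to raise the barrier above that of a simple terminal alkene. For the reaction energy, the forecaster reasoned that two pi bonds would be traded for two sigma bonds. It expected the new ring and the lost alkene substitution to take a little back, and it expected the step to stay well downhill.

Now to the number itself. The level is ωB97M-V/def2-TZVP//B3LYP-D3(BJ)/def2-SVP in the gas phase, the energies are given in electronic energy and a barrier is counted from the separated molecules, unless something else is named. The calculation gives a 21.0 kcal/mol barrier above the separated molecules, in electronic energy at ωB97M-V/def2-TZVP//B3LYP-D3(BJ)/def2-SVP in the gas phase. The blind forecast of 22.0 kcal/mol for the barrier in electronic energy above the separated molecules at ωB97M-V/def2-TZVP//B3LYP-D3(BJ)/def2-SVP in the gas phase lies 1.0 kcal/mol over the calculated value and counts as a hit.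

That is one number for this saddle point, and the others come from changing the kind of energy. Next in line is zero-point energy, with a 22.8 kcal/mol barrier above the separated molecules, in electronic energy with zero-point energy at ωB97M-V/def2-TZVP//B3LYP-D3(BJ)/def2-SVP in the gas phase. Enthalpy brings a 21.8 kcal/mol barrier above the separated molecules, in enthalpy at ωB97M-V/def2-TZVP//B3LYP-D3(BJ)/def2-SVP in the gas phase. The step to free energy gives a 34.9 kcal/mol barrier above the separated molecules, in free energy (harmonic, 1 atm) at ωB97M-V/def2-TZVP//B3LYP-D3(BJ)/def2-SVP in the gas phase. Treating the low modes after Grimme leaves a 35.0 kcal/mol barrier above the separated molecules, in free energy (low modes after Grimme, 1 atm) at ωB97M-V/def2-TZVP//B3LYP-D3(BJ)/def2-SVP in the gas phase.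

A standard state fixes the reference at which a free energy is counted, and for dissolved species that reference is a concentration in moles per litre, in place of a gas pressure. On that footing, the harmonic treatment gives a 33.0 kcal/mol barrier above the separated molecules, in free energy (harmonic, 1 M) at ωB97M-V/def2-TZVP//B3LYP-D3(BJ)/def2-SVP in the gas phase. Grimme's low modes on the same footing give a 33.1 kcal/mol barrier above the separated molecules, in free energy (low modes after Grimme, 1 M) at ωB97M-V/def2-TZVP//B3LYP-D3(BJ)/def2-SVP in the gas phase.

Now to where the step leads. The path shows a reaction energy of -26.6 kcal/mol between the minima at the two ends of the path, in electronic energy at B3LYP-D3(BJ)/def2-SVP in the gas phase. The calculation has a reaction energy of -33.9 kcal/mol between the minima at the two ends of the path, in electronic energy at ωB97M-V/def2-TZVP//B3LYP-D3(BJ)/def2-SVP in the gas phase. The step yields a reaction energy of -37.9 kcal/mol between the separate, relaxed molecules of the two sides, in electronic energy at ωB97M-V/def2-TZVP//B3LYP-D3(BJ)/def2-SVP in the gas phase. The blind forecast of -32.0 kcal/mol for the reaction energy in electronic energy between the separate, relaxed molecules of the two sides at ωB97M-V/def2-TZVP//B3LYP-D3(BJ)/def2-SVP in the gas phase lies 5.9 kcal/mol over the calculated value.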